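`c1ncc(C(N(c2[c:9]cc(C(=O)OCC)cc2N2CCN(c3nccnc3)CC2)C[CH:2]=[CH2:8])=O)cc1`

The bonds at stake are C2-C9 and C8-C2, in the reaction `c1ncc(C(N(c2[c:9]cc(C(=O)OCC)cc2N2CCN(c3nccnc3)CC2)C[CH:2]=[CH2:8])=O)cc1>>c1cncc(N2CCN(c3c4N(C(c5cccnc5)=O)C[C@@H:2]([c:9]4cc(c3)C(=O)OCC)[CH2:8])CC2)n1`. C2-C9 is the new bond, and C8-C2 drops to a single bond. Nothing is drawn as breaking.

This is a five-membered ring closure by an aryl radical onto an allyl group.

Which groups sit around the reacting atoms? C9 is a carbon of the benzene ring that bears no substituent in the reactant. The neighbouring ring carbon carries the amide nitrogen, and that nitrogen bears the allyl group and a pyridine carbonyl group. Further round the ring stand an ester group and a piperazine ring that carries a pyrazine. C2 is the inner alkene carbon, joined to the methylene on nitrogen, and C8 is the terminal alkene carbon. The product holds a new five-membered ring containing the amide nitrogen. C8 stands outside that ring as a methylene with the unpaired electron.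

How far apart are the two carbons of the new bond at the transition state? The calculation finds C2-C9 of length 2.28 Å at the saddle, against C2-C9 at 1.53 Å at the end of the path.

What happens to the alkene bond across the three structures? The optimised structures have C8-C2 at 1.32 Å at the reactant end, C8-C2 at 1.35 Å at the transition state and C8-C2 at 1.48 Å in the path's last minimum.

What is the barrier, and where does the step finish? From here on, the measure is gas-phase electronic energy, from the minimum on the reactant side. The neural network potential OrbMol v2 produced both energies and geometries. The ring closure has a barrier of 2.9 kcal/mol. The balance of the step is a reaction energy that comes to -32.7 kcal/mol from start to end of the path. The path was followed from a single starting conformer. The potential imitates ωB97M-V/def2-TZVPD.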